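`COC(=O)C[C@:1]12[N:4]=[N:5][C@H:10]([N:2]=[N:3]1)[C:6](C)=[CH:11]2>>COC(=O)C[c:1]1[n:4][n:5][cH:10][c:6](C)[cH:11]1.[N:2]#[N:3]`

`C[C:6]1=[CH:11][C@@:1]2(CO)[N:4]=[N:5][C@@H:10]1[N:2]=[N:3]2>>C[c:6]1[cH:10][n:5][n:4][c:1](CO)[cH:11]1.[N:2]#[N:3]`

Taken from left to right as drawn, each of the two reactions is a retro-Diels-Alder loss of dinitrogen from the bicyclic adduct of an azine and an alkyne.

Only one thing separates the two structures: C1 carries a (methoxycarbonyl)methyl group in the (methoxycarbonyl)methyl member and a hydroxymethyl group in the hydroxymethyl member. Left-hand side, both members: one bicyclic molecule, with bridgeheads C1 and C10 joined by three bridges, N5-N4, N3-N2 and C11-C6, each drawn as a double bond. Right-hand side, both members: two molecules, a pyridazine ring built from C1, N4, N5, C10, C6 and C11, and dinitrogen made of N2 and N3. Bonds, for both members at once: C1-N3 breaks and N2-C10 breaks, and those are the two bonds that are gone. No new link between atoms appears on the right-hand side. N3-N2 is double on the left-hand side and triple on the right-hand side. C1-N4, C1-C11, C10-N5 and C10-C6 are single on the left-hand side and ring bonds of the pyridazine on the right-hand side, where N5-N4 and C11-C6 also stand as ring bonds in place of their double bonds. The group's place: it stands directly on C1, an atom whose bond to N3 breaks, on the bridgehead on the left-hand side and on the ring carbon between N4 and C11 on the right-hand side.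

The same structures, those optimised in the gas phase, are used in both media; a reaction energy is, for both members, the difference between the separate, relaxed molecules of the two sides, left-hand side subtracted from right-hand side; the level B3LYP-D3(BJ)/def2-SVP and electronic energy are common to the four reaction energies; two reaction energies within 1.0 kcal/mol of each other are too close to call; otherwise the more negative one is named as the lower. For the reaction energy in the gas phase the calculation returns -59.5 kcal/mol for the (methoxycarbonyl)methyl member and -58.4 kcal/mol for the hydroxymethyl member; the two differ by 1.1 kcal/mol, with the (methoxycarbonyl)methyl member the lower. Taken in a conductor-like polarizable continuum model of acetonitrile, the reaction energy is -61.2 kcal/mol in the (methoxycarbonyl)methyl member's case and -61.1 kcal/mol in the hydroxymethyl member's; with a difference of 0.1 kcal/mol no lower member is named. Run the hydroxymethyl member's reaction forwards and the (methoxycarbonyl)methyl member's backwards, on paper: the energy of that exchange is the hydroxymethyl member's reaction energy less the (methoxycarbonyl)methyl member's. As the medium changes, the (methoxycarbonyl)methyl member's reaction energy shifts by -1.7 kcal/mol, the hydroxymethyl member's by -2.7 kcal/mol: the difference goes from +1.1 kcal/mol to +0.1 kcal/mol, a change of 1.0 kcal/mol. For 53 counted pairs from 42 reactions of the class, the median sizes are 1.8 kcal/mol for the shift of a reaction energy and 0.3 kcal/mol for the change of a difference; in eight pairs out of ten the change stays at 0.5 kcal/mol or less; for the 30 pairs that can be ranked in the gas phase, the ranking in the conductor-like model of acetonitrile is the same in 28, reversed in none and too close to call in 2; this pair is one of the pairs counted for the class. If a pair is a new one of this class, the difference in the gas phase serves as the estimate in the conductor-like model of acetonitrile, to within 0.5 kcal/mol eight times out of ten; the ranking is kept in 28 of 30 ranked pairs; one reaction energy alone shifts by 1.8 kcal/mol in the median, at least double the 0.3 kcal/mol of a difference; the 0.5 kcal/mol reflects how the differences scatter, not how accurate the continuum model is. In this pair the difference changes by 1.0 kcal/mol, outside the rule's 0.5 kcal/mol; the ranking that can be given in the gas phase, with the (methoxycarbonyl)methyl member lower, is too close to call in the conductor-like model of acetonitrile.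

How often such an estimate holds was counted on some computed cases of the class; for further cases it may hold less often.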